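The two reactants are `C[C:1](C)=[NH:7]` and `CC[N@H+:3]([O-:6])[CH3:2]`. In the first, C1 carries two methyl groups and is doubly bonded to N7, which bears one hydrogen. In the second, N3 has a formal positive charge and four substituents: the hydrogen H3, the methyl carbon C2, an ethyl group and the formally negative oxygen O6. The products are `CC[N:3]=[O:6]` and `C[C:1](C)([NH2:7])[CH3:2]`. Setting the drawings side by side gives the bookkeeping. N7-H3 forms and C1-C2 forms. H3-N3 breaks and C2-N3 breaks. N3-O6 rises to a double bond, and C1-N7 drops to a single bond. N3 gives up both a hydrogen and a methyl group, and the two atoms of the imine double bond receive one each. At the transition state the reacting atoms N3, H3, N7, C1 and C2 form a ring of five atoms.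

From the structures alone, the forecaster reasoned that the methyl transfer would be the costly part of the step. It reasoned that a methyl carbon shared between two heavy atoms should be expensive to reach, and that the two methyl groups on C1 would make the approach of C2 harder. Handing a proton from one nitrogen to another was expected to be cheap by comparison. The forecaster concluded that the breaking of H3-N3 should be the more advanced change at the saddle point, with the hydrogen roughly equidistant from the two nitrogens and C1-C2 still long. The forecaster thought that the products would lie well below the reactants, and it expected this driving force to offset part of the cost of the methyl shift in the barrier.

The RGD1 data set reports no path followed from this saddle point at a DFT level; it assigned the saddle point to this reaction with a trained classifier. The saddle point and the energies are the set's: electronic energies at B3LYP-D3/TZVP in the gas phase, each side as the set optimised it, each molecule on its own. Ours, at B3LYP-D3(BJ)/def2-SVP on the set's geometries, are the bond orders (Wiberg, IAO basis) and the IAO charges.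

The optimised saddle point has lengths of 1.08 Å for N7-H3 and 2.52 Å for C1-C2 and 1.64 Å for H3-N3 and 2.20 Å for C2-N3 at the transition state. For the breaking bond to hydrogen, the forecast of 1.30 Å for H3-N3 was 0.34 Å too short. The forecast of 2.20 Å for C1-C2 was 0.32 Å too short. How far has each bond come? On the hydrogen side, N7-H3 has made 75% of its change in bond order, and H3-N3 has made 77% of its change in bond order. On the methyl side, C2-N3 has made 57% of its change in bond order, and C1-C2 has made 27% of its change in bond order. Turning to one bond of each transfer: the forecast that H3-N3 would be further along than C1-C2 at the transition state holds: at the transition state, C1-C2 is less advanced than H3-N3; by the shares of their change, 77% for H3-N3 and 27% for C1-C2. Within the methyl transfer itself, C2-N3 is further along than C1-C2 at the transition state. The two bonds that only change order appear as N3-O6 with a bond order of 1.55 at the transition state and C1-N7 with a bond order of 1.44. Over the whole ring, on average the four forming and breaking bonds stand at 59% of their change in bond order, and the saddle point is central.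

The energies come next. The calculation gives a barrier above the separate reactants that comes to 50.3 kcal/mol. As to this height, the blind forecast of 40.0 kcal/mol for the barrier was 10.3 kcal/mol too low. Between the two sides the set finds a reaction energy of -10.3 kcal/mol. The back reaction faces a 60.6 kcal/mol reverse barrier above the separate products.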